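What lay open to the forecaster was the drawing of the step, the bonds that change, the level and the medium; no number of the calculation lay open to it. The step as drawn is `CC/[CH:6]=[CH:7]/[C:3](C)(C)[O:1][C:8]#[N:4]>>CC[C@@H:6]([CH:7]=[C:3](C)C)[N:4]=[C:8]=[O:1]`. The step drawn here, read from left to right, is a [3,3]-sigmatropic rearrangement of an allylic cyanate or thiocyanate to an isocyanate or isothiocyanate. In the reactant O1 joins the tertiary carbon C3, which carries two methyl groups and is attached to C7. C7 is double-bonded to C6, and C6 bears the ethyl group. The cyano group sits on O1 through C8, and C8 is triple-bonded to N4. The product has N4 on C6, a double bond between C7 and C3, and the isocyanate unit made of N4, C8 and O1. No atom enters or leaves, so reactant and product are isomers. Reading across the arrow, N4-C6 forms and O1-C3 breaks. In the same step C7-C6 drops to a single bond, C3-C7 rises to a double bond, C8-O1 rises to a double bond, and N4-C8 drops to a double bond. C6, an alkene carbon in the reactant, becomes a stereocentre bearing N4, the ethyl group, C7 and a hydrogen. C3 gives up O1 and ends as an alkene carbon with its two methyl groups. At the transition state the reacting atoms O1, C3, C7, C6, N4 and C8 form a ring of six atoms.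

The forecaster reasoned that the tertiary centre C3 would gain stabilisation as the carbon-oxygen bond loosened. The forecaster judged the trisubstituted alkene of the product to be favoured over the disubstituted alkene of the reactant. It reasoned that the oxygen would gain by moving from a single bond into the cumulated isocyanate. The forecaster concluded that the step should be strongly exothermic and that its barrier should be on the low side. It argued that such a step should pass through an early transition state. The forecaster pictured the carbon-oxygen bond as stretched yet still partly bonding. It expected the nitrogen-carbon bond to have only begun to form and to be the longer of the two. The forecaster guessed one figure for the barrier and one for each of these two lengths.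

The calculation finds a transition state with a single imaginary frequency of 193i cm-1. How far has the breaking bond stretched there? The path begins with O1-C3 measuring 1.51 Å at the reactant end of the path. The optimised transition state has O1-C3 measuring 2.13 Å at the transition state. The forecast of 2.02 Å for O1-C3 came out 0.11 Å too short, which counts as a hit. Attention moves to the nitrogen side. The path ends with N4-C6 measuring 1.45 Å at the product end of the path, and its transition state has N4-C6 measuring 2.53 Å at the transition state. The forecast of 2.35 Å for N4-C6 came out 0.18 Å too short.

The next question is how far each bond has come. Here by bond order is meant the Wiberg bond order in the IAO basis, by charge the IAO charge, at B3LYP-D3(BJ)/def2-SVP. The two bonds drawn as forming and breaking stand at an N4-C6 bond order of 0.14 at the transition state and an O1-C3 bond order of 0.26. Within the migrating cyano unit the structure has a C8-O1 bond order of 1.51 and an N4-C8 bond order of 2.40. Along the carbon chain it has a C3-C7 bond order of 1.34 and a C7-C6 bond order of 1.57. Measured between the two ends of the path, N4-C6 stands at 14% of its change in bond order, and O1-C3 stands at 67% of its change in bond order. The two forming and breaking bonds have made 41% of their change in bond order on average. The blind forecast that the transition state would be early does not hold: the saddle point is central.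

The sequence along the path comes next. Along the path the bonds change in one stage, and along the path N4-C6 lags behind O1-C3. O1-C3 makes up 58% of the stretching of the two forming and breaking bonds in the imaginary mode, and N4-C6 makes up 42% of the stretching of the two forming and breaking bonds in the imaginary mode. Charges on the two end atoms of the migrating unit complete the description of the structure. O1 shows a charge of -0.31 e on O1 at the reactant end of the path and a charge of -0.43 e on O1 at the transition state. N4 shows a charge of -0.33 e on N4 at the reactant end of the path and a charge of -0.44 e on N4 at the transition state.

Energies remain. Energies are given in electronic energy at PBE0-D3(BJ)/def2-SVP//B3LYP-D3(BJ)/def2-SVP in the gas phase and a barrier is counted from the minimum at the reactant end of the path, unless something else is named. The whole step has a -30.3 kcal/mol reaction energy at PBE0-D3(BJ)/def2-SVP//B3LYP-D3(BJ)/def2-SVP in the gas phase, in electronic energy, between the minima at the two ends of the path. The climb to the transition state amounts to a barrier of 12.5 kcal/mol at PBE0-D3(BJ)/def2-SVP//B3LYP-D3(BJ)/def2-SVP in the gas phase, in electronic energy, above the minimum at the reactant end of the path. The blind forecast of 20.0 kcal/mol for the barrier in electronic energy above the minimum at the reactant end of the path at PBE0-D3(BJ)/def2-SVP//B3LYP-D3(BJ)/def2-SVP in the gas phase came out 7.5 kcal/mol too high. With the geometries unchanged, a better level, ωB97M-V/def2-TZVP, gives this step a reaction energy of -23.0 kcal/mol.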